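`C[C@@H](C1OCCO1)[c:5]1[n:9][s:8][c:3](=O)[o:4]1`

I start with the drawing. C5 carries a tertiary carbon, and that carbon bears a methyl group, one hydrogen and a dioxolane ring. C5 itself belongs to a five-membered ring of C5, N9, S8, C3 and O4. C3 bears the exocyclic oxygen. I write the step down: `C[C@@H](C1OCCO1)[c:5]1[n:9][s:8][c:3](=O)[o:4]1>>C[C@@H](C1OCCO1)[C:5]#[N+:9][S-:8].O=[C:3]=[O:4]`. The step drawn here, read from left to right, is a loss of carbon dioxide from a 1,3,4-oxathiazol-2-one to a nitrile sulfide. Two bonds break, C5-O4 and S8-C3. C3 and O4 leave with the exocyclic oxygen as carbon dioxide. C5 keeps its substituent and ends in a triple bond to N9, with a formal positive charge on N9 and a formal negative charge on S8.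

Now the forecast made from these structures alone. The forecaster reasoned that the substituent on C5 would behave like a plain alkyl group. The forecaster expected carbon dioxide to supply the driving force. The forecaster reasoned that the lost stabilization of the ring would offset that gain. It expected the high-energy nitrile sulfide to add to the cost. The forecaster concluded that the electronic reaction energy would be positive.

How high is the climb? I fix the convention first: unless something else is named, an energy here is an electronic energy at ωB97M-V/def2-TZVP on geometries from B3LYP-D3(BJ)/def2-SVP in the gas phase and a barrier is counted from the reactant at its lowest located minimum. The calculation reaches a barrier of 38.9 kcal/mol above the reactant at its lowest located minimum, in electronic energy at ωB97M-V/def2-TZVP//B3LYP-D3(BJ)/def2-SVP in the gas phase. The blind forecast of 33.0 kcal/mol for the barrier in electronic energy above the reactant at its lowest located minimum at ωB97M-V/def2-TZVP//B3LYP-D3(BJ)/def2-SVP in the gas phase was 5.9 kcal/mol too low.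

I commit to that as my starting number and change the kind of energy one term at a time. Zero-point energy comes first, and I now have a barrier of 36.9 kcal/mol above the reactant at its lowest located minimum, in electronic energy with zero-point energy at ωB97M-V/def2-TZVP//B3LYP-D3(BJ)/def2-SVP in the gas phase. Enthalpy is next, with a barrier of 37.4 kcal/mol above the reactant at its lowest located minimum, in enthalpy at ωB97M-V/def2-TZVP//B3LYP-D3(BJ)/def2-SVP in the gas phase. The free energy brings a barrier of 36.7 kcal/mol above the reactant at its lowest located minimum, in free energy (harmonic, 1 atm) at ωB97M-V/def2-TZVP//B3LYP-D3(BJ)/def2-SVP in the gas phase. Treating the low modes differently brings a barrier of 36.5 kcal/mol above the reactant at its lowest located minimum, in free energy (low modes after Grimme, 1 atm) at ωB97M-V/def2-TZVP//B3LYP-D3(BJ)/def2-SVP in the gas phase. The standard state of a free energy for a dissolved species is the reference concentration at which that species is counted, here a molar concentration in place of a pressure. With that change I write down a barrier of 36.5 kcal/mol above the reactant at its lowest located minimum, in free energy (low modes after Grimme, 1 M) at ωB97M-V/def2-TZVP//B3LYP-D3(BJ)/def2-SVP in the gas phase.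

Next I hold the geometries still and change the method. Keeping the structures of the saddle point and of the minima on both sides as B3LYP-D3(BJ)/def2-SVP gave them, the barrier in electronic energy above the reactant at its lowest located minimum in the gas phase is 32.0 kcal/mol at B3LYP-D3(BJ)/def2-SVP, 34.5 kcal/mol at B3LYP/6-31G(d), 32.6 kcal/mol at B3LYP-D3(BJ)/6-31G(d), 38.8 kcal/mol at ωB97X-D/def2-TZVP and 38.9 kcal/mol at ωB97M-V/def2-TZVP. I measure each against the geometry's own level. First, going from B3LYP-D3(BJ)/def2-SVP to B3LYP/6-31G(d)//B3LYP-D3(BJ)/def2-SVP, in electronic energy in the gas phase, raises the barrier, counted from the reactant at its lowest located minimum, by 2.5 kcal/mol. Adding the dispersion term to that small basis, going from B3LYP-D3(BJ)/def2-SVP to B3LYP-D3(BJ)/6-31G(d)//B3LYP-D3(BJ)/def2-SVP, in electronic energy in the gas phase, moves the barrier, counted from the reactant at its lowest located minimum, by 0.6 kcal/mol: the two values count as about the same. For the range-separated functional, going from B3LYP-D3(BJ)/def2-SVP to ωB97X-D/def2-TZVP//B3LYP-D3(BJ)/def2-SVP, in electronic energy in the gas phase, raises the barrier, counted from the reactant at its lowest located minimum, by 6.8 kcal/mol.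

Four continuum models remain. I take the acetonitrile pair first. With the conductor-like model, going from the gas phase to a conductor-like polarizable continuum model of acetonitrile at B3LYP-D3(BJ)/def2-SVP, in electronic energy, lowers the barrier, counted from the reactant at its lowest located minimum, by 1.6 kcal/mol. With the density-based model, going from the gas phase to the SMD (solvation model based on density) continuum model of acetonitrile at B3LYP-D3(BJ)/def2-SVP, in electronic energy, lowers the barrier, counted from the reactant at its lowest located minimum, by 2.0 kcal/mol. Then comes the toluene pair. For the conductor-like one, going from the gas phase to a conductor-like polarizable continuum model of toluene at B3LYP-D3(BJ)/def2-SVP, in electronic energy, moves the barrier, counted from the reactant at its lowest located minimum, by 0.8 kcal/mol: the two values count as about the same. For the density-based one, going from the gas phase to the SMD (solvation model based on density) continuum model of toluene at B3LYP-D3(BJ)/def2-SVP, in electronic energy, lowers the barrier, counted from the reactant at its lowest located minimum, by 1.1 kcal/mol.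

Where does the step lead? The path ends at a reaction energy that comes to 15.3 kcal/mol between the minima at the two ends of the path, in electronic energy at ωB97M-V/def2-TZVP//B3LYP-D3(BJ)/def2-SVP in the gas phase. The geometry's own level gives a reaction energy that comes to 8.0 kcal/mol between the minima at the two ends of the path, in electronic energy at B3LYP-D3(BJ)/def2-SVP in the gas phase. The separated products give a reaction energy that comes to 20.1 kcal/mol between the separate, relaxed molecules of the two sides, in electronic energy at ωB97M-V/def2-TZVP//B3LYP-D3(BJ)/def2-SVP in the gas phase. The blind forecast of 8.0 kcal/mol for the reaction energy in electronic energy between the separate, relaxed molecules of the two sides at ωB97M-V/def2-TZVP//B3LYP-D3(BJ)/def2-SVP in the gas phase was 12.1 kcal/mol too low.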